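`C/C=C/[N:1]=[C:3]=N.[H][H]`

The question is how dihydrogen adds across the N1-C3 bond of `C/C=C/[N:1]=[C:3]=N`, what the transition state looks like and how high the barrier stands.

The forecaster could see the structures, the bonds that change, the level, the medium and what was asked, and it could see no number of the calculation. The drawn structures show N1 carrying the propenyl group and doubly bonded to C3. C3 stands between N1 and a terminal nitrogen that bears a hydrogen. Two bonds form, C3-Ha and N1-Hb; Hb-Ha breaks, and N1-C3 drops to a single bond. The reacting atoms N1, C3, Ha and Hb form a ring of four atoms at the transition state.

The forecaster pictured an addition in one motion across these four centres. It reasoned that C3 would be the electrophilic site and N1 the basic site. It reasoned that Ha would travel to C3 as a hydride-like atom and Hb to N1 as a proton-like atom. The forecaster argued that the addition would be costly because the hydrogen molecule would have to be stretched while the new bonds were only partly formed. It reasoned that orbital overlap in a four-membered arrangement would be poor. A polarized carbon-nitrogen bond should ease that cost only in part. The forecaster expected the C3-Ha bond to stay long because hydride transfer to carbon would lag. It reasoned that N1-Hb would be the more advanced bond since proton transfer to the basic nitrogen would lead. Trading a cumulated bond for two sigma bonds should release energy and pull the transition state toward the reactants, but the forecaster judged that the demanding reorganization would keep it near the middle. The forecaster concluded that the transition state would be central.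

Now the calculation. Partner A is `[H][H]`, which bears Ha and Hb, and partner B is `C/C=C/[N:1]=[C:3]=N`, which bears N1 and C3. The search ends at a saddle point with a single imaginary frequency of 2038i cm-1, and along the path the bonds change in one stage. The geometry comes next, beginning with the molecule that has to be torn apart. The computed path has Hb-Ha measuring 0.76 Å at the reactant end of the path and then Hb-Ha measuring 1.01 Å at the transition state.

For the bond to carbon, the optimised structures have C3-Ha measuring 1.11 Å at the product end of the path and C3-Ha measuring 1.53 Å at the transition state. The forecast of 1.45 Å for C3-Ha came out 0.08 Å too short, which counts as a hit.

On the nitrogen side stand N1-Hb measuring 1.01 Å at the product end of the path and N1-Hb measuring 1.39 Å at the transition state. The forecast of 1.35 Å for N1-Hb came out 0.04 Å too short, which counts as a hit.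

The electrons are the next topic, and for what concerns them, charges are IAO charges and bond orders are Wiberg bond orders in the IAO basis, at B3LYP-D3(BJ)/def2-SVP. The saddle point carries a C3-Ha bond order of 0.37 at the transition state, an N1-Hb bond order of 0.34 and an Hb-Ha bond order of 0.36. Beside them stands an N1-C3 bond order of 1.45. C3-Ha has covered 40% of the way to its product bond order, and N1-Hb has covered 37% of the way to its product bond order. Hb-Ha has covered 64% of the way to its product bond order. The three forming and breaking bonds have made 47% of their change in bond order on average, with a synchronicity of 0.82 at the transition state. The blind forecast that the transition state would be central holds: the transition state is central.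

Between the two molecules, partner A has given up 0.12 e of charge at the transition state, and partner B has taken up 0.12 e of charge at the transition state. On the atoms of the hydrogen molecule, the calculation starts from Ha with a charge of -0.01 e at the reactant end of the path and arrives at Ha with a charge of -0.12 e at the transition state. The second atom goes from Hb with a charge of 0.01 e at the reactant end of the path to Hb with a charge of 0.23 e at the transition state. For the frontier orbitals of the separated molecules, the gap from the HOMO of partner A to the LUMO of partner B at B3LYP-D3(BJ)/def2-SVP, 10.9 eV, is larger than the gap from the HOMO of partner B to the LUMO of partner A at B3LYP-D3(BJ)/def2-SVP, 8.2 eV.

That leaves the cost of the step. The level is M06-2X/def2-TZVP//B3LYP-D3(BJ)/def2-SVP in the gas phase and the energies are given in electronic energy, unless something else is named; a barrier is counted from the separated molecules. Deforming the two molecules is the first item of the account, and the electronic distortion energy of partner B at B3LYP-D3(BJ)/def2-SVP in the gas phase, 28.1 kcal/mol, is larger than that of partner A, 16.1 kcal/mol. The 16.1 kcal/mol of electronic energy to distort partner A, the 28.1 kcal/mol of electronic energy to distort partner B and the electronic interaction energy of 14.8 kcal/mol between them add up to the barrier of 59.0 kcal/mol in electronic energy above the separated molecules at B3LYP-D3(BJ)/def2-SVP in the gas phase. The energy that answers the question is a 65.2 kcal/mol barrier in electronic energy above the separated molecules at M06-2X/def2-TZVP//B3LYP-D3(BJ)/def2-SVP in the gas phase. The blind forecast of 56.0 kcal/mol for the barrier in electronic energy above the separated molecules at M06-2X/def2-TZVP//B3LYP-D3(BJ)/def2-SVP in the gas phase came out 9.2 kcal/mol too low.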